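`C[N+:4](=[CH2:5])[N-:8]C(=O)C(F)(F)F.Br[C:9]#[CH:3]`

C5-C9 and N8-C3 are the two bonds to make in `C[N+:4](=[CH2:5])[N-:8]C(=O)C(F)(F)F.Br[C:9]#[CH:3]>>C[N:4]1[CH2:5][C:9](Br)=[CH:3][N:8]1C(=O)C(F)(F)F`, and the bonds that give way are the double bond C5-N4 and the triple bond C9-C3. As drawn, from left to right, this step is a 1,3-dipolar cycloaddition of an azomethine imine to an alkyne. Note to self, start with the azomethine imine: it is a three-atom chain. C5 is a methylene end, double-bonded to N4. N4 carries a methyl group and the formal plus charge, and a single bond joins it to N8, which carries the formal minus charge and a trifluoroacetyl group. The alkyne is bromoacetylene: C9 has the bromine, C3 has a hydrogen. Pairing as drawn: the methylene end C5 goes onto the bromine-bearing C9, and the negative nitrogen N8 goes onto the hydrogen-bearing C3. New in the product: a five-membered ring, and both formal charges are gone. C5-N4 drops to a single bond, and C9-C3 stands as the one double bond of the ring. C5 is now a ring methylene between N4 and C9, and N8 is a neutral ring nitrogen holding the trifluoroacetyl group. Both barriers are electronic energies in the gas phase, counted from the separated molecules, on geometries from B3LYP-D3(BJ)/def2-SVP. The barrier of this step: 6.4 kcal/mol at B3LYP-D3(BJ)/def2-SVP; 10.3 kcal/mol at B3LYP-D3(BJ)/def2-TZVP; the move, +3.9 kcal/mol. Over 54 steps of the class, computed alike, that change has a median of +3.3 kcal/mol; its middle eight tenths run from +2.9 kcal/mol to +4.3 kcal/mol: this step lies inside that span. For a next step computed alike expect the barrier at B3LYP-D3(BJ)/def2-TZVP within 1.0 kcal/mol of its barrier at B3LYP-D3(BJ)/def2-SVP plus the class's median: the sum lay that near in eight of ten or more of the steps counted. If nothing is added, this step's barrier at B3LYP-D3(BJ)/def2-SVP is 3.9 kcal/mol off the one at B3LYP-D3(BJ)/def2-TZVP; once the median is added the distance is 0.6 kcal/mol (the sum: 9.7 kcal/mol): within the allowance. This step is one of the 54 steps counted.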